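Bonds to make and break in `[N-:8]=[N+:7]=[O:6].CC[CH:5]=[C:4](C)C>>CC[C@@H:5]1[N:8]=[N:7][O:6][C:4]1(C)C`: O6-C4 and N8-C5 form, and no bond breaks outright. As drawn, from left to right, this step is a 1,3-dipolar cycloaddition of nitrous oxide to an alkene. Left side, two molecules. Nitrous oxide, `[N-:8]=[N+:7]=[O:6]`, is a chain of three atoms with N7 in the middle, O6 at one end and N8 at the other, drawn with a formal plus on N7 and a formal minus on N8. The alkene, `CC[CH:5]=[C:4](C)C`, has its double bond between C4 and C5; C4 carries two methyl groups, C5 an ethyl group and a hydrogen. Right side, one molecule: `CC[C@@H:5]1[N:8]=[N:7][O:6][C:4]1(C)C`, a five-membered ring running C4, C5, N8, N7, O6, with no formal charges. C4-C5 drops to a single bond, and O6-N7 drops to a single bond. C4 now has O6, C5 and the two methyl groups as its partners, with no hydrogen. C5 is a stereocentre, drawn as one configuration. The comparison is of electronic energies in the gas phase; a reaction energy is the difference between the separate, relaxed molecules of the two sides; the geometries come from B3LYP-D3(BJ)/def2-SVP and stay the same at both levels. From M06-2X/def2-TZVP to ωB97M-V/def2-TZVP this step's reaction energy goes from -13.4 kcal/mol to -15.7 kcal/mol, a shift of -2.3 kcal/mol. Within the class, over 284 counted steps, the median shift is -2.3 kcal/mol and eight of ten fall between -2.9 kcal/mol and -1.8 kcal/mol; this step, one of those counted, lies inside that span. With a further step of this class in hand, take 2.3 kcal/mol off its reaction energy at M06-2X/def2-TZVP to estimate the one at ωB97M-V/def2-TZVP, give or take 0.6 kcal/mol, that span's farthest reach from its median; that margin is on the change of level alone. Worked on this step, -13.4 kcal/mol less 2.3 kcal/mol makes -15.7 kcal/mol: the value at ωB97M-V/def2-TZVP, to the tenth; if the 2.3 kcal/mol is left out, the gap comes to 2.3 kcal/mol.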